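Here is the reaction on the board: `CC[C:9]([CH:8]=[CH2:2])=[CH2:5].FC[CH:6]=[O:3]>>CC[C:9]1=[CH:8][CH2:2][C@@H:6](CF)[O:3][CH2:5]1`. What sits on the reacting atoms? C9 carries an ethyl group and is bonded to both C8 and C5. C2 and C5 are plain methylene ends. On the other partner, C6 is the aldehyde carbon, bonded to O3 and carrying a fluoromethyl group.

The step drawn here, read from left to right, is a hetero-Diels-Alder reaction of a diene with a heterodienophile.

Which bonds have to change? Two bonds form, C2-C6 and C5-O3, so a six-membered ring closes. C2-C8, C9-C5 and C6-O3 each drop to a single bond, and C8-C9 rises to a double bond.

How high should the climb be? The forecaster reasoned that the strong carbon-oxygen pi bond would lie at an unfavourable energy against the diene orbitals and make the step slower than an all-carbon case. The forecaster thought that the fluoromethyl group would lower the carbonyl acceptor level and that the ethyl group would help a little. And the driving force? The forecaster reasoned that two pi bonds would become two sigma bonds. It judged that the strong carbonyl pi bond would shrink the driving force, but that the stable six-membered ring would still make the reaction release energy.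

Now you need the terms of the count: the level is ωB97M-V/def2-TZVP//B3LYP-D3(BJ)/def2-SVP in the gas phase, the energies are given in electronic energy and a barrier is counted from the separated molecules, unless something else is named. The transition state computed for this step is the exo one; the endo one lies lower in energy. The calculation gives this saddle point a 24.3 kcal/mol barrier at ωB97M-V/def2-TZVP//B3LYP-D3(BJ)/def2-SVP in the gas phase, in electronic energy, above the separated molecules. On the height of that climb, the blind forecast of 27.0 kcal/mol for the barrier in electronic energy above the separated molecules at ωB97M-V/def2-TZVP//B3LYP-D3(BJ)/def2-SVP in the gas phase turned out 2.7 kcal/mol too high.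

From where do you count? The two partners can also sit together as a complex, and from that minimum you get a 27.0 kcal/mol barrier at ωB97M-V/def2-TZVP//B3LYP-D3(BJ)/def2-SVP in the gas phase, in electronic energy, above the complex of the two partners. Counted from the complex of the two partners the barrier in electronic energy at B3LYP-D3(BJ)/def2-SVP in the gas phase is 5.5 kcal/mol higher than counted from the separated molecules. Keep basis-set superposition in mind: with a double-zeta basis, partners that sit close use each other's basis functions, so the complex and the saddle point both come out a few kcal/mol too low relative to the separated molecules.

Now keep the geometries and change the method. On the geometries optimised at B3LYP-D3(BJ)/def2-SVP, the saddle point's and those of the minima on both sides, the barrier in electronic energy above the separated molecules in the gas phase comes to 17.4 kcal/mol at B3LYP-D3(BJ)/def2-SVP, 23.3 kcal/mol at B3LYP/6-31G(d), 19.2 kcal/mol at PBE0-D3(BJ)/def2-TZVP and 24.3 kcal/mol at ωB97M-V/def2-TZVP. Take two of those steps one at a time. Going from B3LYP-D3(BJ)/def2-SVP to B3LYP/6-31G(d)//B3LYP-D3(BJ)/def2-SVP, in electronic energy in the gas phase, raises the barrier, counted from the separated molecules, by 5.9 kcal/mol. Going from B3LYP-D3(BJ)/def2-SVP to PBE0-D3(BJ)/def2-TZVP//B3LYP-D3(BJ)/def2-SVP, in electronic energy in the gas phase, raises the barrier, counted from the separated molecules, by 1.8 kcal/mol.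

What does a surrounding continuum do to the barrier? The barrier, counted from the separated molecules, rises by 1.2 kcal/mol on the way from the gas phase into a conductor-like polarizable continuum model of acetonitrile, at B3LYP-D3(BJ)/def2-SVP, in electronic energy. With the second model of that medium, the barrier, counted from the separated molecules, moves by 0.9 kcal/mol on the way from the gas phase into the SMD (solvation model based on density) continuum model of acetonitrile, at B3LYP-D3(BJ)/def2-SVP, in electronic energy: the two values count as about the same. For the other solvent, the barrier, counted from the separated molecules, moves by 0.7 kcal/mol on the way from the gas phase into a conductor-like polarizable continuum model of toluene, at B3LYP-D3(BJ)/def2-SVP, in electronic energy: the two values count as about the same. The second model there tells you that the barrier, counted from the separated molecules, moves by 0.5 kcal/mol on the way from the gas phase into the SMD (solvation model based on density) continuum model of toluene, at B3LYP-D3(BJ)/def2-SVP, in electronic energy: the two values count as about the same.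

Where does the step lead? The path ends with a reaction energy of -27.7 kcal/mol at ωB97M-V/def2-TZVP//B3LYP-D3(BJ)/def2-SVP in the gas phase, in electronic energy, between the minima at the two ends of the path. The same path carries a reaction energy of -25.5 kcal/mol at B3LYP-D3(BJ)/def2-SVP in the gas phase, in electronic energy, between the minima at the two ends of the path. The separated molecules give a reaction energy of -30.7 kcal/mol at ωB97M-V/def2-TZVP//B3LYP-D3(BJ)/def2-SVP in the gas phase, in electronic energy, between the separate, relaxed molecules of the two sides. The blind forecast of -21.0 kcal/mol for the reaction energy in electronic energy between the separate, relaxed molecules of the two sides at ωB97M-V/def2-TZVP//B3LYP-D3(BJ)/def2-SVP in the gas phase turned out 9.7 kcal/mol too high.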